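What sits on the reacting atoms? In the reactant `[H]/N=[C:4](\[C:9](C)=[N:3]\O)[NH:7]O`, C4 carries an imino group, the hydroxylamino nitrogen N7 and the carbon C9. C9 bears a methyl group and is doubly bonded to N3, which carries a hydroxyl group. N7 has one hydrogen and a hydroxyl group of its own.

Which bonds change? Written out, channel 1 is `[H]/N=[C:4](\[C:9](C)=[N:3]\O)[NH:7]O>>[H]/N=[C:4]1\[N:3](O)[C:9]1(C)[NH:7]O`. N7-C4 breaks, N7-C9 forms and C4-N3 forms, while C9-N3 drops to a single bond. The product holds a ring of three atoms, C4, N3 and C9, with the imino group kept on C4 and with methyl and hydroxylamino groups on C9. The four reacting atoms form a ring of four at the saddle point.

Is there a fork? Channel 2 has the same list of changing bonds. Its product is drawn as `[H]/N=[C:4]1\[N:3](O)[C@@:9]1(C)[NH:7]O`, with a defined configuration at C9, while the product of channel 1, `[H]/N=C1\N(O)C1(C)NO`, leaves that centre unspecified. Even so, the two channels are one and the same reaction, which gives both enantiomers, and any gap between their numbers comes only from the shapes of the structures computed, not from the stereo mark drawn.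

What would one expect from the drawings alone? The forecaster reasoned that the reactant has no stereocentre and that C9 could be built in either of two mirror-image senses. It reasoned that the two transition states should be mirror images of each other or the same structure, and that mirror images should have identical energies. The forecaster expected that the two barriers would be essentially identical, with any gap expected to be numerical noise.

By what convention are the energies given? Throughout, the level is B3LYP-D3/TZVP in the gas phase and the energies are given in electronic energy, unless something else is named; a barrier is counted from the reactant as the data set optimised it on its own. The energies are the RGD1 data set's own, at B3LYP-D3/TZVP; the set assigned each saddle point to its reaction with a trained classifier and reports no path followed from any of them at a DFT level; bond orders and charges are ours, at B3LYP-D3(BJ)/def2-SVP on the data set's geometries.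

How high does the product stand on the two channels? The calculation finds that the reaction energy in electronic energy at B3LYP-D3/TZVP in the gas phase (between the molecules of the two sides, each as the data set optimised it on its own) on channel 1, 42.8 kcal/mol, and that on channel 2, 42.8 kcal/mol, are about the same.

How do the barriers compare? The calculation finds that the barrier in electronic energy at B3LYP-D3/TZVP in the gas phase (above the reactant as the data set optimised it on its own) of channel 2 lies 4.0 kcal/mol below that of channel 1. This is not a choice between products: of the channels that the data set holds from this reactant, channel 2 simply takes the same reaction through a lower saddle point than channel 1. On which barrier stands where: the blind forecast that the two barriers would come out about the same does not hold: the barrier in electronic energy at B3LYP-D3/TZVP in the gas phase (above the reactant as the data set optimised it on its own) on channel 2, 94.8 kcal/mol, is lower than that on channel 1, 98.8 kcal/mol. Mirror images do have identical energies, but the two saddle points computed differ in shape and are not mirror images. On the size of the gap: the blind forecast of 0.2 kcal/mol for the gap between the two barriers in electronic energy at B3LYP-D3/TZVP in the gas phase (above the reactant as the data set optimised it on its own) came out 3.8 kcal/mol too small.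

How far have the bonds come at each saddle point? Here by bond order is meant the Wiberg bond order in the IAO basis, at B3LYP-D3(BJ)/def2-SVP on the data set's geometries. For the new bond from the migrating nitrogen, the share of its change in bond order that N7-C9 has made at the transition state of channel 1, 71%, is larger than that at the transition state of channel 2, 65%. For the ring-closing bond, the share of its change in bond order that C4-N3 has made at the transition state of channel 1, 18%, and that at the transition state of channel 2, 18%, are about the same. Within channel 1, N7-C9 is further along than C4-N3 at the transition state of channel 1; within channel 2, at the transition state of channel 2, N7-C9 is further along than N7-C4.

Where does each saddle point stand overall? By the calculated averages, the mean share of their change in bond order that the three forming and breaking bonds have made at the transition state of channel 1, 43%, is larger than that at the transition state of channel 2, 36%. Accordingly the transition state of channel 1 is central, and the transition state of channel 2 is early. On how evenly the bonds change: the synchronicity at the transition state of channel 1, 0.68, is larger than that at the transition state of channel 2, 0.60.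

And the breaking bond? For it the calculation finds that the share of its change in bond order that N7-C4 has made at the transition state of channel 1, 41%, is larger than that at the transition state of channel 2, 25%.

Does the share of the breaking bond go along with the barrier here?

In this pair the lower barrier in electronic energy at B3LYP-D3/TZVP in the gas phase goes with the smaller share of its change in bond order that N7-C4 has made at the transition state.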